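Bonds to account for in `O=[C:2]1[O:3][C@@H:4]2[CH:10]=[CH:6][C@@:5]1(Cl)[C:9](Br)=[CH:11]2>>O=[C:2]=[O:3].Cl[c:5]1[cH:6][cH:10][cH:4][cH:11][c:9]1Br`: C5-C2 and C4-O3 break, and no bond is drawn as forming. The step drawn here, read from left to right, is a retro-Diels-Alder loss of carbon dioxide from the bicyclic adduct of a 2-pyrone and an alkyne. The reactant `O=[C:2]1[O:3][C@@H:4]2[CH:10]=[CH:6][C@@:5]1(Cl)[C:9](Br)=[CH:11]2` has two bridgeheads, C4 and C5, joined by three bridges of two atoms each. The first bridge is C2 and O3, the lactone unit, with a carbonyl oxygen on C2. The second is C6 and C10, a carbon-carbon double bond with one hydrogen on each carbon. The third is C9 and C11, a second carbon-carbon double bond with bromine on C9 and hydrogen on C11. Bridgehead C5 carries chlorine and is bonded to C2, C6 and C9; bridgehead C4 carries hydrogen and is bonded to O3, C10 and C11. Losing C5-C2 and C4-O3 releases the C2 and O3 bridge as `O=[C:2]=[O:3]`, and O3-C2 rises to a double bond. The other product, `Cl[c:5]1[cH:6][cH:10][cH:4][cH:11][c:9]1Br`, has a new benzene ring through C5, C6, C10, C4, C11 and C9, where C5 now bears chlorine and C4 hydrogen as ring substituents. Gas phase, electronic energies, barriers from the reactant at its lowest located minimum; the geometries come from B3LYP-D3(BJ)/def2-SVP. This step's barrier reads 13.7 kcal/mol at B3LYP/def2-SVP and 13.5 kcal/mol at B3LYP-D3(BJ)/def2-SVP, a move by -0.2 kcal/mol. Among the 357 steps of its class computed alike the median move is -0.4 kcal/mol; between -0.7 kcal/mol and -0.1 kcal/mol lie eight of ten: this step lies inside that span. Take the barrier at B3LYP/def2-SVP of a next step computed alike and add the median of its class; the barrier at B3LYP-D3(BJ)/def2-SVP should lie within 0.3 kcal/mol of that: it held in eight of ten or more of these steps. If nothing is added, this step's barrier at B3LYP/def2-SVP is 0.2 kcal/mol off the one at B3LYP-D3(BJ)/def2-SVP; adding the median gives 13.3 kcal/mol and leaves 0.2 kcal/mol: within the allowance. The 357 steps counted include this step.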